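`C[Si](C)(C)O[C:6]1=[CH:2][CH2:5][N:3]=[N:4][C@H:7]1C`

What has to be made and broken around C7-N4 and C5-N3 in `C[Si](C)(C)O[C:6]1=[CH:2][CH2:5][N:3]=[N:4][C@H:7]1C>>C[Si](C)(C)O/[C:6](=[CH:7]/C)[CH:2]=[CH2:5].[N:4]#[N:3]`?

The step drawn here, read from left to right, is a retro-Diels-Alder loss of dinitrogen from a 3,6-dihydropyridazine to a diene.

C7-N4 and C5-N3 both break. No new bond joins two atoms that stand unbonded in the reactant.

What is the reactant? It is a six-membered ring of C6, C2, C5, N3, N4 and C7, with one double bond between C6 and C2 and another between N3 and N4.

What sits at the reacting atoms? C7 is a stereocentre and carries a methyl group and one hydrogen. C5 is a methylene carbon with two hydrogens. C6 carries the trimethylsilyloxy group, and C2 carries one hydrogen.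

What do the products look like? One is dinitrogen, in which N3-N4 is a triple bond. The other is an open-chain diene running through C7, C6, C2 and C5: C7-C6 rises to a double bond, C6-C2 drops to a single bond, and C2-C5 rises to a double bond. The diene is drawn with the methyl group on C7 trans to the oxygen on C6.

All barriers rest on electronic energies from B3LYP-D3(BJ)/def2-SVP; a solvent model enters by single points alone, on the geometries optimised in the gas phase; each barrier stands above the reactant at its lowest located minimum. This step's barrier stands at 14.6 kcal/mol in the gas phase and at 16.4 kcal/mol in a conductor-like polarizable continuum model of acetonitrile: a change of +1.8 kcal/mol. In the class as counted, 345 steps, the median shift of the barrier is +1.9 kcal/mol; eight of ten lie between +0.8 kcal/mol and +2.3 kcal/mol; this step, itself counted, lies within that span. When a further step of the class is taken up, the barrier in the gas phase plus 1.9 kcal/mol serves as the estimate of the one in the conductor-like model of acetonitrile; the margin that goes with the estimate is 1.1 kcal/mol, the span's greatest distance from the median; the margin tells how well the one medium's barrier can stand in for the other's, nothing on the continuum model's accuracy; more than half of the median shift is margin here (1.1 kcal/mol of 1.9 kcal/mol): the direction carries to a further step, the size much less so. On the present step 14.6 kcal/mol plus 1.9 kcal/mol comes out at 16.5 kcal/mol, while the conductor-like model of acetonitrile gives 16.4 kcal/mol, so that 0.1 kcal/mol lies between the two, inside the margin; with nothing added the gap would be 1.8 kcal/mol.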